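The only bond that has to be broken in `C[C@:3]1(F)[CH:5]=[CH:8][O:7]1>>C/[C:3](F)=[CH:5]/[CH:8]=[O:7]` is O7-C3, and the remaining changes lie in the bond orders between atoms already joined. As drawn, from left to right, this step is a four-electron ring opening of a 2H-oxete. The reactant `C[C@:3]1(F)[CH:5]=[CH:8][O:7]1` is a four-membered ring of C3, C5, C8 and O7, in which O7 is joined to both C3 and C8 and a double bond links C5 and C8. C3 is the saturated ring carbon and a stereocentre; besides its ring bonds to O7 and C5, it bears a methyl group and a fluorine atom. C5 and C8 each carry one hydrogen. The product `C/[C:3](F)=[CH:5]/[CH:8]=[O:7]` is an open-chain unsaturated aldehyde with C8 as its carbonyl carbon. O7-C3 breaks. O7-C8 rises to a double bond, C5-C3 rises to a double bond, and C8-C5 drops to a single bond. No structure was relaxed in a solvent model: each such model acts on the gas-phase geometries as they are; a barrier is counted from the reactant at its lowest located minimum; one level serves throughout, B3LYP-D3(BJ)/def2-SVP, and the energies are electronic. This step has a barrier of 23.4 kcal/mol in a conductor-like polarizable continuum model of acetonitrile and one of 23.8 kcal/mol in the SMD (solvation model based on density) continuum model of acetonitrile: the change of model shifts the barrier by +0.4 kcal/mol. In the class as counted, 318 steps, the shift of the barrier has +0.3 kcal/mol as its median and +0.1 kcal/mol to +0.5 kcal/mol as the span of eight in ten; this step belongs to those counted and lies within that span. If a further step of this class is in question, its barrier in the conductor-like model of acetonitrile plus 0.3 kcal/mol stands for the one in the SMD model of acetonitrile, the margin being 0.2 kcal/mol (so far does the span reach from its median); the margin speaks of the shift alone and leaves open whether either model is right; with 0.2 kcal/mol of margin on 0.3 kcal/mol, eight cases of ten share the sign of the shift, while its size runs from +0.1 kcal/mol to +0.5 kcal/mol. On the present step 23.4 kcal/mol plus 0.3 kcal/mol comes out at 23.7 kcal/mol; the barrier computed in the SMD model of acetonitrile is 23.8 kcal/mol, and that leaves 0.1 kcal/mol, inside the margin; had nothing been added, 0.4 kcal/mol would lie between the two.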